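I start with what is drawn. `O=C[C:4]([CH:7]=[CH2:5])=[CH2:3].c1cncc(C[CH:2]=[O:1])c1>>O=C[C:4]1=[CH:7][CH2:5][C@H:2](Cc2cccnc2)[O:1][CH2:3]1`

C4 carries a formyl group and is joined to the methylene end C3 and to C7. C7 is joined to the second methylene end, C5. In the other molecule C2 is an aldehyde carbon, double-bonded to O1, and a methylene link joins it to a pyridine ring.

Two bonds form: C5-C2 and C3-O1. C7-C4 rises to a double bond. C5-C7 drops to a single bond, C4-C3 drops to a single bond, and C2-O1 drops to a single bond. C3, C4, C7, C5, C2 and O1 then make up the six-membered ring of the product, with the formyl group still on C4.

As drawn, from left to right, this step is a hetero-Diels-Alder reaction of a diene with a heterodienophile.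

I fix the geometries now. The saddle point and the minima on both sides were optimised at B3LYP-D3(BJ)/def2-SVP in gas phase, and every other level is a single point on them. How high is the barrier? How far does that number differ from level to level? What happens to the reaction energy?

Unless the sentence names something else, read every energy as electronic energy at B3LYP-D3(BJ)/def2-SVP in the gas phase and every barrier as measured from the separated molecules. The path computed for this step runs through the exo saddle point.

I take the shifts, one level at a time.

Set against B3LYP-D3(BJ)/def2-SVP, PBE0-D3(BJ)/def2-SVP//B3LYP-D3(BJ)/def2-SVP lowers the barrier, counted from the separated molecules, by 2.0 kcal/mol; both barriers are in electronic energy in the gas phase.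

Now I change the basis set.

Set against B3LYP-D3(BJ)/def2-SVP, PBE0-D3(BJ)/def2-TZVP//B3LYP-D3(BJ)/def2-SVP moves the barrier, counted from the separated molecules, by 0.3 kcal/mol: the two values count as about the same; both barriers are in electronic energy in the gas phase.

Now a different method.

Set against B3LYP-D3(BJ)/def2-SVP, M06-2X/def2-TZVP//B3LYP-D3(BJ)/def2-SVP raises the barrier, counted from the separated molecules, by 5.3 kcal/mol; both barriers are in electronic energy in the gas phase.

One level remains.

Set against B3LYP-D3(BJ)/def2-SVP, ωB97X-D/6-311+G(d,p)//B3LYP-D3(BJ)/def2-SVP raises the barrier, counted from the separated molecules, by 5.1 kcal/mol; both barriers are in electronic energy in the gas phase.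

Now the barriers themselves, in the same order. The geometry's own level gives a 15.1 kcal/mol barrier in electronic energy above the separated molecules at B3LYP-D3(BJ)/def2-SVP in the gas phase. Next comes a 13.1 kcal/mol barrier in electronic energy above the separated molecules at PBE0-D3(BJ)/def2-SVP//B3LYP-D3(BJ)/def2-SVP in the gas phase. Then I write down a 15.4 kcal/mol barrier in electronic energy above the separated molecules at PBE0-D3(BJ)/def2-TZVP//B3LYP-D3(BJ)/def2-SVP in the gas phase. After that I note a 20.4 kcal/mol barrier in electronic energy above the separated molecules at M06-2X/def2-TZVP//B3LYP-D3(BJ)/def2-SVP in the gas phase. The list closes with a 20.2 kcal/mol barrier in electronic energy above the separated molecules at ωB97X-D/6-311+G(d,p)//B3LYP-D3(BJ)/def2-SVP in the gas phase.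

Now the two ends of the step. I begin with a reaction energy that comes to -32.7 kcal/mol in electronic energy between the separate, relaxed molecules of the two sides at B3LYP-D3(BJ)/def2-SVP in the gas phase. Next comes a reaction energy that comes to -41.4 kcal/mol in electronic energy between the separate, relaxed molecules of the two sides at PBE0-D3(BJ)/def2-SVP//B3LYP-D3(BJ)/def2-SVP in the gas phase. Then I write down a reaction energy that comes to -36.5 kcal/mol in electronic energy between the separate, relaxed molecules of the two sides at PBE0-D3(BJ)/def2-TZVP//B3LYP-D3(BJ)/def2-SVP in the gas phase. After that I note a reaction energy that comes to -33.3 kcal/mol in electronic energy between the separate, relaxed molecules of the two sides at M06-2X/def2-TZVP//B3LYP-D3(BJ)/def2-SVP in the gas phase. The list closes with a reaction energy that comes to -33.2 kcal/mol in electronic energy between the separate, relaxed molecules of the two sides at ωB97X-D/6-311+G(d,p)//B3LYP-D3(BJ)/def2-SVP in the gas phase.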